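In `CCC/[CH:6]=[CH:8]/[CH2:2][N:5]=[N+:3]=[N-:1]>>CCC[C@@H:6]([CH:8]=[CH2:2])[N:1]=[N+:3]=[N-:5]`, the reactant carries an azide group on the methylene carbon C2 and a propyl group on the alkene carbon C6, with C8, bearing one hydrogen, between them. The step drawn here, read from left to right, is a [3,3]-sigmatropic shift of an allylic azide (Winstein rearrangement). The double bond C8-C6 is drawn trans, and the chain of nitrogens runs from N5, bonded to C2, through the central N3 to the terminal N1. C2 and C6 stand at the two ends of the allyl unit, N5 and N1 at the two ends of the azide. The new bond N1-C6 forms, and N5-C2 breaks. C2-C8 rises to a double bond, and C8-C6 drops to a single bond. In the product, a secondary azide, C6 now bears N1, the propyl group, C8 and one hydrogen and is a stereocentre, C2 is the methylene end of a vinyl group, and N5 is the terminal nitrogen. One level throughout, B3LYP-D3(BJ)/def2-SVP, gas phase, geometries and harmonic frequencies included; in this class one molecule passes through the saddle point; each barrier is taken from the reactant at its lowest located minimum. No vibration is ever at rest; what all of them keep at absolute zero is the zero-point energy, and its change enters the barrier. In electronic energy the barrier is 23.9 kcal/mol, with zero-point energy 22.8 kcal/mol: this step's correction comes to -1.1 kcal/mol. Four in five of 71 counted steps of the class show a correction from -1.6 kcal/mol to -1.1 kcal/mol, median -1.4 kcal/mol; this step's correction lies at the upper end of that range. For a further step of the class: its electronic barrier less 1.4 kcal/mol, margin 0.3 kcal/mol: enough in at least four of five counted steps. 23.9 kcal/mol less 1.4 kcal/mol leaves 22.5 kcal/mol; computed: 22.8 kcal/mol; the gap, 0.3 kcal/mol, lies inside the margin.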